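`N#Cc1ccc([N:4]=[N+:3]=[N-:1])cc1.C[CH:8]=[CH2:5]>>C[C@H:8]1[N:4](c2ccc(C#N)cc2)[N:3]=[N:1][CH2:5]1`

`Fc1ccc([N:4]=[N+:3]=[N-:1])cc1.C[CH:8]=[CH2:5]>>C[C@H:8]1[N:4](c2ccc(F)cc2)[N:3]=[N:1][CH2:5]1`

The two reactions shown share their class: either one, taken from left to right as drawn, is a 1,3-dipolar cycloaddition of an azide to an alkene.

Both the 4-cyanophenyl member and the 4-fluorophenyl member have the same alkene on the left-hand side, in which C8, the carbon bearing the methyl group, is double-bonded to the methylene carbon C5. Beside it stands in each case an aryl azide, a chain of three nitrogen atoms in which N4 carries the aromatic ring, N3 has a formal positive charge and N1 a formal negative charge. The right-hand side of each member holds one molecule, a five-membered ring of N4, N3, N1, C5 and C8. Two bonds form: N4-C8 and N1-C5. The C8-C5 double bond drops to a single bond, and the N4-N3 double bond drops to a single bond. The formal charges on N3 and N1 are gone, and C8 is drawn with a defined configuration. The one group that differs is the aryl group on N4: 4-cyanophenyl in the one member, 4-fluorophenyl in the other. On both sides it stands directly on N4, an atom whose bonds change. The cyano group and the fluorine atom occupy the ring position para to the carbon bonded to N4, separated from that atom by the aromatic ring.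

The four numbers rest on the structures optimised in the gas phase; either member's reaction energy is a difference between the separate, relaxed molecules of the two sides: right-hand side less left-hand side; a difference of 1.0 kcal/mol or less is too close to call; above that, the lower reaction energy is the more negative or less positive one; the level B3LYP-D3(BJ)/def2-SVP and electronic energy are common to the four reaction energies. In the gas phase the reaction energy of the 4-cyanophenyl member is -29.7 kcal/mol and that of the 4-fluorophenyl member -28.3 kcal/mol, so that the 4-cyanophenyl member lies 1.4 kcal/mol lower. In a conductor-like polarizable continuum model of acetonitrile, -32.2 kcal/mol is computed as the reaction energy of the 4-cyanophenyl member, -30.7 kcal/mol as that of the 4-fluorophenyl member, so that the 4-cyanophenyl member lies 1.5 kcal/mol lower. Subtracting the 4-cyanophenyl member's reaction energy from the 4-fluorophenyl member's gives the energy of a formal exchange: the 4-fluorophenyl member's reaction forwards, the 4-cyanophenyl member's backwards. Between the gas phase and the conductor-like model of acetonitrile the shifts in reaction energy are -2.5 kcal/mol for the 4-cyanophenyl member, -2.4 kcal/mol for the 4-fluorophenyl member: the difference goes from +1.4 kcal/mol to +1.5 kcal/mol, a change of 0.1 kcal/mol. In this class, where 837 pairs of 758 reactions are counted, signs aside, the median is 1.0 kcal/mol for a reaction energy's shift and 0.5 kcal/mol for a difference's change, and 1.3 kcal/mol bounds the change in eight pairs out of ten; of 574 pairs with a lower member in the gas phase, that member is still the lower in the conductor-like model of acetonitrile in 505, the other one in 8, and the call is too close in 61; this pair was itself counted for the class. On a further pair from this class, the difference in the conductor-like model of acetonitrile can be put equal to the one in the gas phase, a rule that is off by 1.3 kcal/mol or less eight times out of ten; of the 574 ranked pairs the ranking survives in 505; one reaction energy alone shifts by 1.0 kcal/mol in the median, at least double the 0.5 kcal/mol of a difference; the accuracy of the continuum model is not what these counts test. The rule, applied to this pair, misses by 0.1 kcal/mol, within the 1.3 kcal/mol allowed; and the 4-cyanophenyl member keeps the lower reaction energy from the gas phase to the conductor-like model of acetonitrile.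

How often such an estimate holds was counted on some computed cases of the class; for further cases it may hold less often.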